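`C[C@H:9]1[CH:7]=[C:3](Cl)[CH2:5][O:4][C:2]1=O`

On the reacting atoms as drawn, C9 carries a methyl group and a hydrogen, C3 carries a chlorine, C5 is a methylene and C2 carries the carbonyl oxygen: `C[C@H:9]1[CH:7]=[C:3](Cl)[CH2:5][O:4][C:2]1=O>>C/[CH:9]=[CH:7]\[C:3](Cl)=[CH2:5].O=[C:2]=[O:4]`. As drawn, from left to right, this step is a retro-hetero-Diels-Alder loss of carbon dioxide from a 3,6-dihydro-2-pyranone to a diene.

What is the starting ring? It is six-membered, running C9, C7, C3, C5, O4, C2, with a double bond at C7-C3.

Which bonds are lost? C9-C2 breaks and C5-O4 breaks, and the ring opens into two molecules.

What does each piece of the ring become? C2 departs with O4 as carbon dioxide, and O4-C2 rises to a double bond. In the chain C9, C7, C3, C5, C9-C7 rises to a double bond, C3-C5 rises to a double bond and C7-C3 drops to a single bond.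

What becomes of C9? It is a stereocentre in the ring and an alkene carbon in the diene, where its methyl group stands cis to C3.

Barriers are heights above the reactant at its lowest located minimum; all barriers rest on electronic energies from B3LYP-D3(BJ)/def2-SVP; nothing was optimised in a solvent model: the gas-phase geometries are kept, and the energy in such a model is computed on them as they are. This step's barrier is 47.2 kcal/mol in the gas phase and 46.1 kcal/mol in a conductor-like polarizable continuum model of toluene, a shift of -1.1 kcal/mol with the change of medium. Across the 493 steps counted in this class, the median of the shifts is -1.2 kcal/mol, and -2.2 kcal/mol to -0.4 kcal/mol is the span of eight in ten; this step is one of the counted; it lies within that span. As for a further step of this class, to get the barrier in the conductor-like model of toluene, take 1.2 kcal/mol off the one in the gas phase, the margin being 1.0 kcal/mol, the farthest that the span runs from its median; the margin takes up the spread of the shift: how near a continuum model comes to a real solvent is another matter; more than half of the median shift is margin here (1.0 kcal/mol of 1.2 kcal/mol): the direction carries to a further step, the size much less so. On the present step 47.2 kcal/mol less 1.2 kcal/mol comes out at 46.0 kcal/mol, while the conductor-like model of toluene gives 46.1 kcal/mol; the two lie 0.1 kcal/mol apart, inside the margin; with nothing taken off the gap would be 1.1 kcal/mol.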